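Which bonds have to be made and broken in `c1cc([C:9]([O:7][CH2:5][C:1]#[CH:4])=[CH2:2])ccn1>>c1cc([C:9](=[O:7])[CH2:2][CH:4]=[C:1]=[CH2:5])ccn1`?

C2-C4 has to be made and O7-C5 has to be broken. The step drawn here, read from left to right, is a propargyl Claisen-type [3,3]-sigmatropic rearrangement to an allene.

Take the left side. It is an ether, in which O7 joins C5 to C9. C9 carries a double bond to C2, a terminal methylene, and it also bears a pyridine ring at the ring carbon opposite the nitrogen. C5 is a methylene carbon whose other neighbour is C1, and C1 is triple-bonded to C4, which carries one hydrogen at the end of the chain.

The right side is a ketone, in which C9 bears the pyridine ring, O7 and C2. C2 is a methylene bonded to C4, which carries one hydrogen, and C4, C1 and C5 make up the allene, with C5 as its terminal methylene.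

Around the two drawn changes, C9-O7 rises to a double bond and C2-C9 drops to a single bond. C5-C1 rises to a double bond, and C1-C4 drops from a triple to a double bond. The six atoms C2, C9, O7, C5, C1 and C4 form the ring of the transition state.

One set of geometries, optimised at B3LYP-D3(BJ)/def2-SVP, serves both levels; each reaction energy is taken between the reactant and the product, each at its lowest located minimum; the comparison is of electronic energies in the gas phase. At M06-2X/def2-TZVP this step's reaction energy is -21.6 kcal/mol; at ωB97M-V/def2-TZVP it is -24.4 kcal/mol; that is a shift of -2.8 kcal/mol. Within the class, over 197 counted steps, the median shift is -3.1 kcal/mol, with eight of ten between -3.8 kcal/mol and -2.7 kcal/mol; this step, one of those counted, lies inside that span. Given a further step of the class, take 3.1 kcal/mol off its reaction energy at M06-2X/def2-TZVP to estimate the one at ωB97M-V/def2-TZVP; the margin is 0.7 kcal/mol, as far as that span reaches from the median; the margin tells how well the one level can stand in for the other in this class, not how accurate either is. On this step: -21.6 kcal/mol less 3.1 kcal/mol gives -24.7 kcal/mol; the calculation at ωB97M-V/def2-TZVP has -24.4 kcal/mol; the difference, 0.3 kcal/mol, is inside the margin.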